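The ring of atoms in which the bonds change is easiest to find in the drawing: `C1CC1[N+:8](=[CH2:4])[O-:1].CC/[CH:6]=[N:7]/C>>CC[C@H:6]1[O:1][N:8](C2CC2)[CH2:4][N:7]1C`. Five atoms take part. The left-hand molecule brings O1, N8 and C4, and the right-hand one brings C6 and N7. The step drawn here, read from left to right, is a 1,3-dipolar cycloaddition of a nitrone to an imine.

Two bonds form, C4-N7 and O1-C6. The drawn double bond C4-N8 drops to a single bond, and so does N7-C6. The product is a saturated ring of five atoms with a cyclopropyl group on N8, an ethyl group on C6 and a methyl group on N7. The saddle point on this path is the exo one.

How high is the pass between the two molecules and this ring? Does that height change with the kind of energy, with the method, or with the medium?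

Unless something else is named, barriers are counted from the separated molecules and given in electronic energy, in the gas phase, at ωB97M-V/def2-TZVP//B3LYP-D3(BJ)/def2-SVP. For the bare pass, the calculation gives a barrier of 11.2 kcal/mol in electronic energy above the separated molecules at ωB97M-V/def2-TZVP//B3LYP-D3(BJ)/def2-SVP in the gas phase.

Zero-point energy is the vibrational energy that a molecule keeps even at absolute zero. With that term included, the climb comes out as a barrier of 13.0 kcal/mol in electronic energy with zero-point energy above the separated molecules at ωB97M-V/def2-TZVP//B3LYP-D3(BJ)/def2-SVP in the gas phase. The enthalpy figure is a barrier of 12.5 kcal/mol in enthalpy above the separated molecules at ωB97M-V/def2-TZVP//B3LYP-D3(BJ)/def2-SVP in the gas phase. Next comes a barrier of 25.8 kcal/mol in free energy (harmonic, 1 atm) above the separated molecules at ωB97M-V/def2-TZVP//B3LYP-D3(BJ)/def2-SVP in the gas phase. A different treatment of the soft vibrations brings a barrier of 26.4 kcal/mol in free energy (low modes after Grimme, 1 atm) above the separated molecules at ωB97M-V/def2-TZVP//B3LYP-D3(BJ)/def2-SVP in the gas phase. The standard state is the final switch. The harmonic treatment now comes to a barrier of 23.9 kcal/mol in free energy (harmonic, 1 M) above the separated molecules at ωB97M-V/def2-TZVP//B3LYP-D3(BJ)/def2-SVP in the gas phase. The treatment of the soft vibrations now comes to a barrier of 24.5 kcal/mol in free energy (low modes after Grimme, 1 M) above the separated molecules at ωB97M-V/def2-TZVP//B3LYP-D3(BJ)/def2-SVP in the gas phase.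

Now hold the structures still and change the method. Keeping the structures of the saddle point and of the minima on both sides as B3LYP-D3(BJ)/def2-SVP gave them, the barrier in electronic energy above the separated molecules in the gas phase is 7.7 kcal/mol at B3LYP-D3(BJ)/def2-SVP, 10.4 kcal/mol at M06-2X/6-311+G(d,p), 9.0 kcal/mol at ωB97X-D/def2-SVP and 11.2 kcal/mol at ωB97M-V/def2-TZVP. Taking the method that produced the geometries as the reference, from B3LYP-D3(BJ)/def2-SVP to M06-2X/6-311+G(d,p)//B3LYP-D3(BJ)/def2-SVP the barrier, counted from the separated molecules, rises by 2.7 kcal/mol; both barriers are in electronic energy in the gas phase. For the remaining comparison on the same basis set, from B3LYP-D3(BJ)/def2-SVP to ωB97X-D/def2-SVP//B3LYP-D3(BJ)/def2-SVP the barrier, counted from the separated molecules, rises by 1.3 kcal/mol; both barriers are in electronic energy in the gas phase.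

The medium comes last, with two continuum models for each of two solvents. Going from the gas phase to a conductor-like polarizable continuum model of toluene at B3LYP-D3(BJ)/def2-SVP, in electronic energy, raises the barrier, counted from the separated molecules, by 1.3 kcal/mol. With the second model, going from the gas phase to the SMD (solvation model based on density) continuum model of toluene at B3LYP-D3(BJ)/def2-SVP, in electronic energy, raises the barrier, counted from the separated molecules, by 1.2 kcal/mol. For the other solvent, going from the gas phase to a conductor-like polarizable continuum model of acetonitrile at B3LYP-D3(BJ)/def2-SVP, in electronic energy, raises the barrier, counted from the separated molecules, by 2.5 kcal/mol. Its second model completes the set: going from the gas phase to the SMD (solvation model based on density) continuum model of acetonitrile at B3LYP-D3(BJ)/def2-SVP, in electronic energy, raises the barrier, counted from the separated molecules, by 1.8 kcal/mol.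

Where does the step lead? The step has a reaction energy that comes to -12.7 kcal/mol in electronic energy between the minima at the two ends of the path at B3LYP-D3(BJ)/def2-SVP in the gas phase. It also has a reaction energy that comes to -17.6 kcal/mol in electronic energy between the minima at the two ends of the path at ωB97M-V/def2-TZVP//B3LYP-D3(BJ)/def2-SVP in the gas phase.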